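`Clc1cccc([N:9]=[N+:1]=[N-:4])c1.C[C:7]#[C:2]C(F)F`

Two bonds have to be made, N9-C2 and N4-C7, and no bond is drawn as broken. A careful reader takes even that from the drawing alone and checks it atom by atom: `Clc1cccc([N:9]=[N+:1]=[N-:4])c1.C[C:7]#[C:2]C(F)F>>C[c:7]1[n:4][n:1][n:9](-c2cccc(Cl)c2)[c:2]1C(F)F`. As drawn, from left to right, this step is a 1,3-dipolar cycloaddition of an azide to an alkyne.

Check the azide, `[N-:4]=[N+:1]=[N:9]c1cccc(Cl)c1`, for a start. Its three nitrogens run in a chain, N9, N1, N4. N9 carries the benzene ring with its chlorine, N1 bears the formal plus charge and N4 the formal minus charge. Now the alkyne, `C[C:7]#[C:2]C(F)F`. Its triple bond joins C7, which carries the methyl group, to C2, which carries the difluoromethyl group. The two ends of that triple bond are plainly different, and the drawing pairs N9 with C2 and N4 with C7; only that pairing is under examination.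

The product, `C[c:7]1[n:4][n:1][n:9](-c2cccc(Cl)c2)[c:2]1C(F)F`, holds a five-membered ring. Walk round it and the atoms come in the sequence N9, N1, N4, C7, C2, and back to N9. The methyl group stays on C7, the difluoromethyl group on C2, and the chlorinated benzene ring on N9. A drawing, though, carries atoms and connections and nothing more: it names no energy and no distance.

For those the calculation has to be consulted, and its terms pinned down. Unless something else is named, an energy here is an electronic energy at B3LYP-D3(BJ)/def2-SVP in the gas phase and a barrier is counted from the complex of the two partners. Likewise, by bond order is meant the Wiberg bond order in the IAO basis, by charge the IAO charge. Along the path the bonds change in one stage.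

What separates N9 from C2, and N4 from C7, at a point on the climb? The point at 25% of the stretch of the path in which the bonds change has an electronic energy at B3LYP-D3(BJ)/def2-SVP in the gas phase of 20.0 kcal/mol above the complex of the two partners, with 2.27 Å for N9-C2 (bond order 0.20), 2.19 Å for N4-C7 (0.25). Where does the transition state lie? The transition state lies at 30% of the stretch of the path in which the bonds change. How far have the two forming bonds changed there? At the transition state the two forming bonds stand, on average, at 22% of their change in bond order; under 40% counts as early and over 60% as late, so it is early; the per cent of the stretch measures something else, the place on the way. How high does that transition state stand? The calculation gives a barrier of 20.4 kcal/mol above the complex of the two partners, in electronic energy at B3LYP-D3(BJ)/def2-SVP in the gas phase. Right beside it stands a second computed value, a barrier of 24.7 kcal/mol above the complex of the two partners, in electronic energy at ωB97M-V/def2-TZVP//B3LYP-D3(BJ)/def2-SVP in the gas phase.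

The pairs to check again are N9 with C2 and N4 with C7. What do they measure on the far side of the transition state? The point at 74% of the stretch of the path in which the bonds change has an electronic energy at B3LYP-D3(BJ)/def2-SVP in the gas phase of 13.9 kcal/mol below the complex of the two partners, with 1.78 Å for N9-C2 (bond order 0.84), 1.51 Å for N4-C7 (1.06). The point at 74% of that stretch is not the path's end: its energy stands 48.8 kcal/mol above the minimum at the product end of the path. The computed figure for the step is a -62.7 kcal/mol reaction energy between the minima at the two ends of the path, in electronic energy at B3LYP-D3(BJ)/def2-SVP in the gas phase.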